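`C[N:5]1[C:8](=[O:7])[C:3](=O)[C:2](Cl)=[C:4]1c1ccccc1F>>C/[N:5]=[C:4](\c1ccccc1F)[C:2](Cl)=[C:3]=O.[C-:8]#[O+:7]`

`C[N:5]1[C:8](=[O:7])[C:3](=O)[C:2](Cl)=[C:4]1c1c(F)c(F)c(F)c(F)c1F>>C/[N:5]=[C:4](\c1c(F)c(F)c(F)c(F)c1F)[C:2](Cl)=[C:3]=O.[C-:8]#[O+:7]`

Read from left to right, both reactions drawn here are of one class: each is a loss of carbon monoxide from a pyrrole-2,3-dione to an imidoylketene.

The single change between the two structures is the phenyl ring on C4: the 2-fluorophenyl member has one fluorine on that ring, on a carbon next to the one bonded to C4, and the pentafluorophenyl member has five fluorines, one on every ring carbon apart from the one bonded to C4. The rest of the drawing is common to both members. Each reactant is built on a five-membered ring of one nitrogen and four carbons. N5 carries a methyl group and is bonded to C8 and C4. C8 is a carbonyl carbon with O7 as its oxygen, and it is bonded to C3, a further carbonyl carbon. C3 is bonded to C2, which carries chlorine and is double-bonded to C4. Two bonds break, N5-C8 and C8-C3, and none forms. That takes C8 and O7 out of the ring as carbon monoxide. Around the opened ring, N5-C4 rises to a double bond, C3-C2 rises to a double bond, C2-C4 drops to a single bond, and C8-O7 rises to a triple bond. The other product is the open-chain imidoylketene, with its methyl group on N5, chlorine on C2 and oxygen on C3. The changed group stands on C4, an end of both N5-C4 and C2-C4, and next to N5, where N5-C8 breaks. Neither phenyl ring has a bond that changes.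

The numbers compared are barriers at B3LYP-D3(BJ)/def2-SVP in the gas phase; a barrier means, for both members, the height above the reactant at its lowest located minimum; two barriers that lie 1.0 kcal/mol or less apart count as too close to call; one set of geometries, from B3LYP-D3(BJ)/def2-SVP, serves both kinds of energy, and the harmonic frequencies come from there too; to get the zero-point-corrected energy, the harmonic vibrations' zero-point energy is added to the electronic energy.

In electronic energy the barrier is 50.2 kcal/mol for the 2-fluorophenyl member and 48.2 kcal/mol for the pentafluorophenyl member, a gap of 2.0 kcal/mol with the pentafluorophenyl member as the lower.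

In the zero-point-corrected energy, the 2-fluorophenyl member has a barrier of 46.7 kcal/mol and the pentafluorophenyl member one of 44.7 kcal/mol; the pentafluorophenyl member's is the lower by 2.0 kcal/mol.

Going from electronic energy to the zero-point-corrected energy, the barrier of the 2-fluorophenyl member moves by -3.5 kcal/mol, that of the pentafluorophenyl member by -3.5 kcal/mol: taken as the pentafluorophenyl member's barrier less the 2-fluorophenyl member's, the gap is -2.0 kcal/mol before the change and after, no move to the tenth.

Across 202 counted pairs of 139 reactions in this class, barriers move by 3.4 kcal/mol in the median, gaps by 0.1 kcal/mol, each taken without its sign; in eight of ten pairs the gap moves by 0.2 kcal/mol at most; among the 139 pairs with a called gap in electronic energy the order is the same in the zero-point-corrected energy for 138, the other way round for none and too close to call for 1; this pair is one of those counted.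

Turning to a further pair of the class, the gap in the zero-point-corrected energy is estimated as the gap in electronic energy, plus or minus 0.2 kcal/mol in eight cases of ten; against a gap's 0.1 kcal/mol, a barrier's own median move is 3.4 kcal/mol: twice as much or more; how true the harmonic treatment is lies outside these numbers.

This pair's own move of the gap, 0.0 kcal/mol, lies within the 0.2 kcal/mol of eight in ten; and the order stands: the lower barrier is the pentafluorophenyl member's in electronic energy and in the zero-point-corrected energy.

How often such an estimate holds was counted on some computed cases of the class; for further cases it may hold less often.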